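Read the drawing the way a synthetic chemist does, for what sits on the reacting atoms: `C[C@@H](C(=O)C(F)(F)F)[c:4]1[n:9][s:2][c:6](=O)[o:3]1>>C[C@@H](C(=O)C(F)(F)F)[C:4]#[N+:9][S-:2].O=[C:6]=[O:3]`. C4 carries the one side chain of the ring, a carbon that holds a methyl group, a hydrogen and a ketone carbonyl, and that ketone carbonyl bears a trifluoromethyl group. As drawn, from left to right, this step is a loss of carbon dioxide from a 1,3,4-oxathiazol-2-one to a nitrile sulfide.

The starting molecule is a five-membered ring with that one side chain on it. Going round from C4, the ring runs through N9, S2, C6 and O3 and closes back onto C4. N9, S2 and O3 carry no substituent at all. C6 carries a carbonyl oxygen outside the ring, so C6 sits between S2 and O3 as the carbon of a carbonyl group. C4 is the ring carbon bound to both N9 and O3. The carbon next to C4 is the stereocentre of the molecule, drawn as one configuration. That carbon holds the methyl group and the trifluoromethyl ketone, and none of its bonds is among those that change in this step.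

Two bonds break: C4-O3 and S2-C6. No bond forms between atoms that were apart in the ring. Cutting these two opens the ring in two places and divides it into two fragments. One fragment holds C6, O3 and the carbonyl oxygen on C6. The other holds C4, N9 and S2, with the side chain still on C4.

The first fragment is carbon dioxide. In it C6-O3 rises to a double bond, and C6 keeps its double bond to the carbonyl oxygen. The second fragment is the nitrile sulfide. C4-N9 is drawn there as a triple bond, N9 bears a formal positive charge and S2 a formal negative charge. The nitrogen-sulfur bond stays in place through the step, so N9 keeps S2 as its neighbour. Read in a row, the product chain runs from the side-chain carbon through C4 and N9 to S2, and S2 stands at its end with nothing further on it. One molecule goes in and two come out.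

How far a bond has come means the share that it has made of its change in Wiberg bond order between the path's two ends; energies are electronic, at B3LYP-D3(BJ)/def2-SVP, in the gas phase, counted from the minimum at the reactant end of the path. This step's barrier is 34.6 kcal/mol and its reaction energy +10.6 kcal/mol. At the saddle point C4-O3 measures 2.03 Å (bond order 0.26) and S2-C6 measures 2.23 Å (bond order 0.50). 63%: so far, on the mean, the two breaking bonds have come at the saddle point; over 44 steps of the class, computed alike, the median is 62%, and the middle eight tenths run from 61% to 63%: this step lies at the upper edge of that span. Cut in two at their median reaction energy, +8.6 kcal/mol, these steps part so: the less uphill half has its saddle points at a median of 62%, the other half at 62%: in this class the two halves do not part clearly; this step is of the more uphill half. Beside two other classes computed alike, from the most downhill on, each with its median reaction energy and the median of how far the bonds have come at its saddle points: 405 steps of the kind a 1,3-dipolar cycloaddition of a sulfine (a thiocarbonyl oxide) to an alkyne: -57.5 kcal/mol, 30%; 342 steps of the kind a [2+2] cycloaddition of a ketene with a carbonyl compound to a beta-lactone: -30.7 kcal/mol, 34%; this step's own class, 44 steps: +8.6 kcal/mol, 62%. In 100 of every 100 steps of this step's class the bond that stands in C4-O3's place is further along at the saddle point than the one in S2-C6's, in 0 the other way round; in 0 the two are level or no call can be made; in this step C4-O3 is the further along. On the same geometries the more reliable ωB97M-V/def2-TZVP gives this step a barrier of 42.0 kcal/mol and a reaction energy of +19.6 kcal/mol. At ωB97M-V/def2-TZVP the median reaction energy for this step's class would be about +18 kcal/mol in place of +8.6 kcal/mol. At ωB97M-V/def2-TZVP the median reaction energy for the 1,3-dipolar cycloaddition of a sulfine to an alkyne would be about -50 kcal/mol in place of -57.5 kcal/mol.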